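The drawn reaction is `C(=C/[CH:7]=[CH:4]/C(N(C(C)C)C(C)C)=O)(/C)CC/C=C(\C)C=O.[cH:5]1[cH:3][cH:6]o[cH:9]1>>[CH:5]1=[CH:3][C@@H:6]2O[C@H:9]1[C@@H:4]([C@H:7]2/C=C(\C)CC/C=C(/C=O)C)C(=O)N(C(C)C)C(C)C`. The substrate is a chain with a double bond between C7 and C4. The diisopropylamide group stands on C4, and a further alkene stands on C7. In the furan, one oxygen joins C6 and C9. In the product that oxygen bridges C6 and C9, and C7-C6 and C4-C9 are new bonds. C7-C4, C6-C3 and C5-C9 each drop to a single bond, and C3-C5 becomes a double bond.

The reaction is a Diels-Alder reaction.

How hard should this step be? The forecaster was shown the drawings, the changing bonds, the method and the questions, and no number. The forecaster reasoned that the furan would be a poor diene because it would give up the stabilization of its ring. It judged that the amide would be only a modest activator. The forecaster thought the nitrogen lone pair would donate into the carbonyl and the large groups on nitrogen could twist the amide. It expected the conjugation of C7-C4 with the neighbouring alkene to cost something when that bond reacted. The forecaster concluded that these costs should push the barrier up.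

Which forming bond should be the shorter? The forecaster reasoned that C7 would be the electrophilic end of the unsaturated amide. It expected C6 to attack C7 first, with charge developing at C4 stabilized by the amide. It expected C7-C6 to be the shorter forming bond and C4-C9 the longer one. The forecaster argued that the alkenyl group on C7 and the weak pull of the amide should moderate this imbalance.

How high is the barrier? The source of structures and energies is OrbMol v2, a neural network potential. The potential approximates ωB97M-V/def2-TZVPD. Geometries and energies both carry a correction from a small network trained on like steps at the potential's target DFT level. The measure is gas-phase electronic energy, from the complex of both partners. The computation gives a 26.4 kcal/mol barrier. The blind guess of 24.0 kcal/mol for the barrier ended up 2.4 kcal/mol too low. The barrier starts from a single conformer and arrangement of the partners, and a lower one may exist.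

What separates the two sides of the step in energy? The computed balance is a -7.0 kcal/mol reaction energy, from start to end of the path.

Next comes the look of the saddle point. GFN2-xTB yielded both the charges and the Wiberg bond orders. The furan ring carries a C6-C3 bond order of 1.30 at the saddle point, a C3-C5 bond order of 1.56 and a C5-C9 bond order of 1.30. The substrate carries a C7-C4 bond order of 1.38. The forming bonds show a C7-C6 bond order of 0.39 and a C4-C9 bond order of 0.36.

How long are the new bonds in the product? The calculation places C7-C6 at 1.56 Å at the path's end and C4-C9 at 1.57 Å at the path's product end.

And at the saddle point itself? The computed structure shows C7-C6 measuring 2.06 Å in the transition state. The guess of 2.08 Å for C7-C6 lay 0.02 Å too long. Its partner appears as C4-C9 at 2.13 Å at the saddle point. The guess of 2.38 Å for C4-C9 ended up 0.25 Å too long. The carbonyl group on the alkene lies under the diene (endo), and the other approach is not told here.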